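From the dichlorophenyl ring of `Cc1cccc(C(C)(C)C)[c:1]1[NH:2][C:6](=[O:4])[CH2:5]n1c(-c2cc(Cl)ccc2Cl)nc2ccccc21`, case A, the path enters a benzimidazole at the carbon between its ring nitrogens, crosses to the ring nitrogen that carries the methylene C5, and continues along C5-C6 to the carbonyl carbon C6, which bears O4 and meets N2 at the moving bond. N2 holds H2 and the aryl carbon C1, and the ring carbons on either side of C1 carry a methyl group and a tert-butyl group. At the far end of `C[C:11]([NH:7][c:8]1ccc(S(=O)(=O)Nc2nnc(S(N)(=O)=O)s2)cc1Br)=[O:9]`, case B, a sulfonamide group sits on a thiadiazole ring; the other ring carbon leads through a nitrogen and a second sulfonyl group to a benzene ring, opposite C8. A ring carbon beside C8 carries bromine, and C8 is bonded to N7, which holds H7 and meets the acetyl carbon C11, bearing O9 and a methyl group.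

Each shows a rotation about the carbon-nitrogen bond in an N-aryl amide. In both drawings the moving bond joins a carbonyl carbon to a nitrogen that carries hydrogen and an aryl ring. They differ at that bond in the carbonyl substituent, the methylene C5 against a methyl group, and in the aryl ring, with alkyl groups on both sides of C1 and bromine on one side of C8. Behind the geometries and energies stands a neural network potential named OrbMol v2. Around each moving bond the labels mark the carbonyl oxygen and the aryl carbon on nitrogen, and these atoms and the amide hydrogen follow the turn.

H2 and C1 of case A trade places: H2 is on the side of O4 at the start, C1 at the end. At the saddle point C6-N2 of case A comes to 1.43 Å; it is 1.36 Å at the start and 1.36 Å at the end. C1-N2 of case A turns as well on the way, and C6-C5 of case A turns as well on the way. At the start C8 of case B stands on the side of O9, and at the end H7 does. C11-N7 of case B is 1.38 Å at the start, 1.45 Å at the saddle point and 1.39 Å at the end. OrbMol v2 mimics ωB97M-V with def2-TZVPD. The group joined through N7-C8 of case B turns as well. The zero is the starting minimum, with gas-phase electronic energy. The calculation returns a 21.8 kcal/mol barrier for case A and a barrier of 14.9 kcal/mol for case B. A single starting conformer stands behind each barrier. Counted from the start, the final form of case A is 1.5 kcal/mol higher, and the second minimum of case B sits 4.8 kcal/mol above the first. From case B to case A the barrier goes up by 6.9 kcal/mol. The comparison sets the methyl and tert-butyl pair beside C1 against the bromine beside C8. These molecules differ in more than the groups next to the axis. Case A alone carries the benzimidazole and the dichlorophenyl ring, and case B alone carries the thiadiazole and its sulfonyl groups. Each molecule has a single computed saddle point here, and more may exist.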